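`O=[N+]([O-])/[CH:3]=[CH:4]/[CH:7]=[CH2:1].O=C1OCC[C:2]1=[CH2:8]`

Question: how high is the barrier for the addition of each of five dienes, differing in the group on C3, to one and the same dienophile, and which other computed quantity changes from member to member along with that barrier?

The bonds change in a ring of six atoms: C1, C7, C4 and C3 of the diene, with C2 and C8 of the dienophile, as the nitro member draws it in `O=[N+]([O-])/[CH:3]=[CH:4]/[CH:7]=[CH2:1].O=C1OCC[C:2]1=[CH2:8]>>O=C1OCC[C@:2]12[C@H:3]([N+](=O)[O-])[CH:4]=[CH:7][CH2:1][CH2:8]2`. Two bonds form, C1-C8 and C3-C2. C1-C7 and C4-C3 each drop to a single bond, C8-C2 drops to a single bond, and C7-C4 rises to a double bond. The product `O=C1OCC[C@@:2]12[CH2:8][CH2:1][CH:7]=[CH:4][C@H:3]2[N+](=O)[O-]` has a new six-membered ring, which shares C2 with the five-membered ring of the dienophile.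

The dienophile `[CH2:8]=[C:2]1CCOC1=O` stays the same throughout. Its methylene carbon C8 is double-bonded to the ring carbon C2, and C2 stands next to the carbonyl group. Only the diene varies, and the varied group sits on C3, directly on a reacting atom, at the end of the diene opposite the methylene end C1. Three members carry a halogen atom there: `[CH2:1]=[CH:7]/[CH:4]=[CH:3]/Br`, `[CH2:1]=[CH:7]/[CH:4]=[CH:3]/Cl` and `[CH2:1]=[CH:7]/[CH:4]=[CH:3]/F`. The methyl member `[CH2:1]=[CH:7]/[CH:4]=[CH:3]/C` has a carbon on C3. The nitro member `[CH2:1]=[CH:7]/[CH:4]=[CH:3]/[N+](=O)[O-]` has a nitrogen on C3, with a positive formal charge on that nitrogen and a negative one on an oxygen. Does the atom on C3 divide the barriers into these groups? And what else varies?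

The level is ωB97M-V/def2-TZVP//B3LYP-D3(BJ)/def2-SVP in the gas phase, the energies are given in electronic energy and a barrier is counted from the separated molecules, unless something else is named. Each member's transition state is the endo one; the exo paths are not compared here. Taking the nitro and bromo members side by side, the barrier in electronic energy above the separated molecules at ωB97M-V/def2-TZVP//B3LYP-D3(BJ)/def2-SVP in the gas phase for the bromo member, 18.1 kcal/mol, is higher than that for the nitro member, 17.0 kcal/mol. The methyl and chloro members make the next pair: the barrier in electronic energy above the separated molecules at ωB97M-V/def2-TZVP//B3LYP-D3(BJ)/def2-SVP in the gas phase for the methyl member, 18.2 kcal/mol, and that for the chloro member, 18.1 kcal/mol, are about the same. The fluoro member stands at a barrier for the fluoro member of 18.0 kcal/mol in electronic energy above the separated molecules at ωB97M-V/def2-TZVP//B3LYP-D3(BJ)/def2-SVP in the gas phase. The five values span a range of 1.2 kcal/mol between the lowest and the highest value of the barrier in electronic energy above the separated molecules at ωB97M-V/def2-TZVP//B3LYP-D3(BJ)/def2-SVP in the gas phase in the series.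

The first quantity to set beside these is the energy of the whole reaction. With the nitro group on C3, the calculation yields a reaction energy for the nitro member of -45.6 kcal/mol in electronic energy between the separate, relaxed molecules of the two sides at ωB97M-V/def2-TZVP//B3LYP-D3(BJ)/def2-SVP in the gas phase. The bromo group comes with a reaction energy for the bromo member of -46.7 kcal/mol in electronic energy between the separate, relaxed molecules of the two sides at ωB97M-V/def2-TZVP//B3LYP-D3(BJ)/def2-SVP in the gas phase. For the methyl group there is a reaction energy for the methyl member of -45.5 kcal/mol in electronic energy between the separate, relaxed molecules of the two sides at ωB97M-V/def2-TZVP//B3LYP-D3(BJ)/def2-SVP in the gas phase. The chloro diene shows a reaction energy for the chloro member of -46.2 kcal/mol in electronic energy between the separate, relaxed molecules of the two sides at ωB97M-V/def2-TZVP//B3LYP-D3(BJ)/def2-SVP in the gas phase. The fluoro diene has a reaction energy for the fluoro member of -47.5 kcal/mol in electronic energy between the separate, relaxed molecules of the two sides at ωB97M-V/def2-TZVP//B3LYP-D3(BJ)/def2-SVP in the gas phase.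

What about the electrons on the atoms that meet? The charges are IAO charges and the bond orders are of Wiberg's kind, in the IAO basis, at B3LYP-D3(BJ)/def2-SVP. Take C2 now, the atom of the dienophile that bonds to C3. In rising order of the charge on C2 at the transition state: the fluoro member, -0.09 e, and the methyl member, -0.09 e, and the bromo member, -0.08 e, and the chloro member, -0.08 e, about the same; the nitro member, -0.04 e. On its partner, the atom that bears the varied group, the optimised structures have C3 with a charge of -0.11 e at the transition state of the nitro member, C3 with a charge of -0.20 e at the transition state of the bromo member and C3 with a charge of -0.09 e at the transition state of the methyl member. The remaining two members show C3 with a charge of -0.14 e at the transition state of the chloro member and C3 with a charge of 0.16 e at the transition state of the fluoro member.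

Where on the path does the saddle point lie? In the calculation, the transition state is early in all five members. For the nitro diene, the two forming bonds have made 35% of their change in bond order on average at the transition state of the nitro member, and for the fluoro diene, the two forming bonds have made 34% of their change in bond order on average at the transition state of the fluoro member. What distance separates the two methylene ends at that point? The geometries have C1-C8 measuring 2.06 Å at the transition state of the nitro member, C1-C8 measuring 2.05 Å at the transition state of the bromo member and C1-C8 measuring 2.06 Å at the transition state of the methyl member, then C1-C8 measuring 2.06 Å at the transition state of the chloro member and C1-C8 measuring 2.09 Å at the transition state of the fluoro member.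

How evenly do the two new bonds change? The five members come out with a synchronicity of 0.66 at the transition state of the nitro member, a synchronicity of 0.67 at the transition state of the bromo member and a synchronicity of 0.68 at the transition state of the methyl member, then a synchronicity of 0.67 at the transition state of the chloro member and a synchronicity of 0.69 at the transition state of the fluoro member. Which of the two bonds has come further? C1-C8 is further along than C3-C2 at the transition state of the nitro member, and at the transition state of the fluoro member, C3-C2 is less advanced than C1-C8.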